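In `[N-:7]=[N+:9]=[O:3].CC(=O)[C:6]1=[CH:5]C(=O)C=CC1=O>>CC(=O)[C@:6]12C(=O)C=CC(=O)[C@H:5]1[N:7]=[N:9][O:3]2`, two bonds have to form, O3-C6 and N7-C5, and nothing has to break outright. The step drawn here, read from left to right, is a 1,3-dipolar cycloaddition of nitrous oxide to an alkene.

What are the two molecules? One partner is nitrous oxide, a chain of three atoms with N9 in the middle. As drawn, N7 is the end nitrogen and carries the negative formal charge, N9 carries the positive one, and O3 is the end oxygen. Double bonds link N7 to N9 and N9 to O3. The other partner is a para-quinone with an acetyl group: a six-membered carbon ring with two ring carbonyl groups opposite each other and two ring carbon-carbon double bonds.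

Which ring atoms react? C5 and C6 are the two ends of one ring double bond. C6 bears the acetyl group and is also bonded to a ring carbonyl carbon. C5 bears a hydrogen and is bonded to the other ring carbonyl carbon. The second ring double bond stays as drawn, between two carbons that each bear a hydrogen, and so do the acetyl carbonyl and both ring carbonyls.

Which end goes where? O3 attaches to C6, the carbon with the acetyl group, and N7 attaches to C5, the carbon with the hydrogen. O3-N9 drops to a single bond. C6-C5 drops to a single bond. N7 and N9 are joined by a double bond in both drawings.

What is new in the product? A five-membered ring of C6, C5, N7, N9 and O3 is fused to the six-membered ring, and the formal charges are gone. C6 now bears oxygen beside its acetyl group, C5 bears nitrogen beside its hydrogen, and both are stereocentres as drawn.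

Both barriers are electronic energies in the gas phase, counted from the separated molecules, on geometries from B3LYP-D3(BJ)/def2-SVP. Between B3LYP-D3(BJ)/def2-SVP and ωB97M-V/def2-TZVP this step's barrier moves by +4.5 kcal/mol: from 24.8 kcal/mol to 29.3 kcal/mol. The 75 steps of its class computed alike show +4.9 kcal/mol in the median for that change, eight of ten between +3.8 kcal/mol and +5.8 kcal/mol: this step lies inside that span. A next step of this class computed alike: its barrier at B3LYP-D3(BJ)/def2-SVP plus the class's median, give or take 1.1 kcal/mol, is what to expect at ωB97M-V/def2-TZVP: it held in eight of ten or more of these steps. For this step the sum is 29.7 kcal/mol and the barrier at ωB97M-V/def2-TZVP 29.3 kcal/mol: 0.4 kcal/mol apart, within the allowance; taken as it is, the barrier at B3LYP-D3(BJ)/def2-SVP misses that at ωB97M-V/def2-TZVP by 4.5 kcal/mol; this step is itself among the 75 steps counted.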